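Question: for the ring closure `COC(=O)[CH:2]=[N+:5]=[N-:3].CC(=O)[C:7]#[CH:4]>>COC(=O)[C@H:2]1[N:5]=[N:3][CH:4]=[C:7]1C(C)=O`, how high is the barrier at each level of theory applied to it, and how does each of these levels shift it against the level of the geometry?

Answer. Start with the structures as drawn. In `COC(=O)[CH:2]=[N+:5]=[N-:3]` the carbon C2 carries one hydrogen and a methyl ester group, and it is double-bonded to N5, which bears the formal positive charge. N5 is in turn double-bonded to the terminal N3, which bears the formal negative charge. In `CC(=O)[C:7]#[CH:4]` the alkyne carbon C7 carries an acetyl group, while C4 is the terminal carbon with one hydrogen. The product `COC(=O)[C@H:2]1[N:5]=[N:3][CH:4]=[C:7]1C(C)=O` is a five-membered ring in which the ester carbon and the acetyl carbon are neighbours.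

Two bonds form: C2-C7 is a new bond between the two substituted carbons, and N3-C4 is a new bond between the terminal nitrogen and the terminal alkyne carbon. Inside the two partners, C2-N5 drops to a single bond, and the triple bond C7-C4 becomes a double bond in the drawn product. At the saddle point the reacting atoms C2, N5, N3, C4 and C7 form a ring of five atoms.

The saddle point and the minima on both sides were optimised at B3LYP-D3(BJ)/def2-SVP in the gas phase; every other level is a single point on those geometries. Two things are open. How high is the barrier at each level? What reaction energy does each level give?

One convention comes before any energy: energies are given in electronic energy at B3LYP-D3(BJ)/def2-SVP in the gas phase, unless something else is named, and a barrier is counted from the separated molecules. With the geometry's own level the calculation finds a barrier in electronic energy above the separated molecules at B3LYP-D3(BJ)/def2-SVP in the gas phase that comes to 11.7 kcal/mol. Next in the row of levels stands a barrier in electronic energy above the separated molecules at M06-2X/def2-TZVP//B3LYP-D3(BJ)/def2-SVP in the gas phase that comes to 17.8 kcal/mol. Then comes a barrier in electronic energy above the separated molecules at PBE0-D3(BJ)/def2-TZVP//B3LYP-D3(BJ)/def2-SVP in the gas phase that comes to 13.4 kcal/mol. The fourth entry is a barrier in electronic energy above the separated molecules at ωB97M-V/def2-TZVP//B3LYP-D3(BJ)/def2-SVP in the gas phase that comes to 15.9 kcal/mol.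

Now the energy of the whole step, in the same order. For the formation of the ring the computed value is a reaction energy in electronic energy between the separate, relaxed molecules of the two sides at B3LYP-D3(BJ)/def2-SVP in the gas phase that comes to -49.3 kcal/mol. The single points give a reaction energy in electronic energy between the separate, relaxed molecules of the two sides at M06-2X/def2-TZVP//B3LYP-D3(BJ)/def2-SVP in the gas phase that comes to -46.3 kcal/mol and a reaction energy in electronic energy between the separate, relaxed molecules of the two sides at PBE0-D3(BJ)/def2-TZVP//B3LYP-D3(BJ)/def2-SVP in the gas phase that comes to -53.7 kcal/mol. The row closes with a reaction energy in electronic energy between the separate, relaxed molecules of the two sides at ωB97M-V/def2-TZVP//B3LYP-D3(BJ)/def2-SVP in the gas phase that comes to -51.5 kcal/mol.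

What remains is the shift of the barrier against the level of the geometry, again level by level. Going from B3LYP-D3(BJ)/def2-SVP to M06-2X/def2-TZVP//B3LYP-D3(BJ)/def2-SVP, in electronic energy in the gas phase, raises the barrier, counted from the separated molecules, by 6.1 kcal/mol. Going from B3LYP-D3(BJ)/def2-SVP to PBE0-D3(BJ)/def2-TZVP//B3LYP-D3(BJ)/def2-SVP, in electronic energy in the gas phase, raises the barrier, counted from the separated molecules, by 1.7 kcal/mol. Going from B3LYP-D3(BJ)/def2-SVP to ωB97M-V/def2-TZVP//B3LYP-D3(BJ)/def2-SVP, in electronic energy in the gas phase, raises the barrier, counted from the separated molecules, by 4.2 kcal/mol.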